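`CC(C)/[CH:2]=[S+:9]/[O-:1].NC(=O)[CH:3]=[CH2:7]`

An isopropyl group sits on C2 of the sulfine, and C2 is doubly bonded to S9, which bears O1. As drawn, S9 carries the formal positive charge and O1 the formal negative one. In the alkene, an amide group sits on C3, and C7 is a plain methylene end. The reaction as drawn is `CC(C)/[CH:2]=[S+:9]/[O-:1].NC(=O)[CH:3]=[CH2:7]>>CC(C)[C@H:2]1[S:9][O:1][CH2:7][C@H:3]1C(N)=O`. The step drawn here, read from left to right, is a 1,3-dipolar cycloaddition of a sulfine (a thiocarbonyl oxide) to an alkene. The new bonds C2-C3 and O1-C7 close a five-membered ring of C2, S9, O1, C7 and C3. C2-S9 and C3-C7 each drop to a single bond. At the transition state the reacting atoms form a ring of five atoms, and the arrangement is endo, with the amide carbonyl group s-trans to the reacting C3-C7 double bond.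

The forecaster reasoned that the amide group conjugates with the alkene and lowers its empty orbital. That orbital should then interact well with the filled orbital of the sulfine. A reactive, poorly stabilised dipole meeting an activated alkene should face a barrier kept down by this contact. For the energy of the whole step, the forecaster judged that a new carbon-carbon bond and a new carbon-oxygen bond outweigh a carbon-carbon pi bond and the weak carbon-sulfur pi bond. The loss of the dipole's charge separation should help further, and the weak sulfur-oxygen single bond of the product should count against it. The forecaster concluded that the balance should lie strongly downhill.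

For the numbers that follow, energies are given in electronic energy at ωB97M-V/def2-TZVP//B3LYP-D3(BJ)/def2-SVP in the gas phase, unless something else is named, and a barrier is counted from the separated molecules. The calculation arrives at a barrier of 16.3 kcal/mol in electronic energy above the separated molecules at ωB97M-V/def2-TZVP//B3LYP-D3(BJ)/def2-SVP in the gas phase. The blind forecast of 13.0 kcal/mol for the barrier in electronic energy above the separated molecules at ωB97M-V/def2-TZVP//B3LYP-D3(BJ)/def2-SVP in the gas phase came out 3.3 kcal/mol too low.

The same structures can be taken to other levels. With the saddle point and the minima on both sides kept as optimised at B3LYP-D3(BJ)/def2-SVP, the barrier in electronic energy above the separated molecules in the gas phase comes to 4.3 kcal/mol at B3LYP-D3(BJ)/def2-SVP, 13.9 kcal/mol at B3LYP-D3(BJ)/def2-TZVP, 15.5 kcal/mol at M06-2X/def2-TZVP, 9.9 kcal/mol at ωB97X-D/def2-SVP and 16.3 kcal/mol at ωB97M-V/def2-TZVP. Measured against the level of the geometry, going from B3LYP-D3(BJ)/def2-SVP to ωB97X-D/def2-SVP//B3LYP-D3(BJ)/def2-SVP, in electronic energy in the gas phase, raises the barrier, counted from the separated molecules, by 5.5 kcal/mol. In the same comparison, going from B3LYP-D3(BJ)/def2-SVP to B3LYP-D3(BJ)/def2-TZVP//B3LYP-D3(BJ)/def2-SVP, in electronic energy in the gas phase, raises the barrier, counted from the separated molecules, by 9.5 kcal/mol. Likewise, going from B3LYP-D3(BJ)/def2-SVP to M06-2X/def2-TZVP//B3LYP-D3(BJ)/def2-SVP, in electronic energy in the gas phase, raises the barrier, counted from the separated molecules, by 11.2 kcal/mol.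

The step ends in the ring product. The separated partners and the product show a -36.7 kcal/mol reaction energy in electronic energy between the separate, relaxed molecules of the two sides at ωB97M-V/def2-TZVP//B3LYP-D3(BJ)/def2-SVP in the gas phase. The blind forecast of -32.0 kcal/mol for the reaction energy in electronic energy between the separate, relaxed molecules of the two sides at ωB97M-V/def2-TZVP//B3LYP-D3(BJ)/def2-SVP in the gas phase came out 4.7 kcal/mol too high. The path has a -25.0 kcal/mol reaction energy in electronic energy between the minima at the two ends of the path at ωB97M-V/def2-TZVP//B3LYP-D3(BJ)/def2-SVP in the gas phase. The geometry's level gives a -30.3 kcal/mol reaction energy in electronic energy between the minima at the two ends of the path at B3LYP-D3(BJ)/def2-SVP in the gas phase.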